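Notes to self on the oxygen shift in `C=C=CC(O)ON`. What the forecaster could see: the two drawn structures, the list of bonds that change, and the level and medium of the calculation. What it could not see: any number, be it a length, a bond order, a charge or an energy.

The structures first, labelled: `C=[C:4]=[CH:1][CH:2](O)[O:7]N>>C=[C:4]([O:7]N)/[CH:1]=[CH:2]/O`. In the reactant O7 carries the amino group and is bonded to C2, the carbon that also bears the hydroxyl group. C2 is bonded to C1, and C1 is bonded to C4, the middle carbon of the allene. In the product O7 is bonded to C4. The bond C2-O7 breaks and the bond C4-O7 forms. The bond C2-C1 rises to a double bond, and C4-C1 drops to a single bond. The reacting atoms C2, C1, C4 and O7 make up a ring of four atoms at the transition state. The product is `C=C(/C=C/O)ON`, one molecule.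

Now the forecast. The forecaster pictured O7 bridging C2 and C4 in one cyclic arrangement, and it thought that such a four-membered oxygen shift should be orbitally awkward and costly. It reasoned that three groups would soften this. The hydroxyl group on C2 was expected to feed electron density into C2 as the breaking bond stretches. The amino group on O7 was expected to let the oxygen carry negative charge as a leaving fragment. The forecaster thought that C4 would accept the oxygen readily. It concluded that the barrier should come out below that of an unassisted shift. On geometry, the forecaster reasoned that a release of energy would push the transition state toward the reactant, but it expected a partly charge-separated bridge to keep both carbon-oxygen distances long and alike. It guessed the breaking bond a shade shorter than the forming one, and it judged that the transition state would be central.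

Then the calculation, geometry first. The saddle point shows C2-O7 at 2.10 Å and C4-O7 at 2.10 Å at the transition state. A word on definitions: charges are IAO charges and bond orders are Wiberg bond orders in the IAO basis, at B3LYP-D3(BJ)/def2-SVP on the data set's geometries. The two carbon-oxygen contacts come with a bond order of 0.36 for C2-O7 at the transition state and a bond order of 0.33 for C4-O7. The carbon skeleton has a bond order of 1.30 for C2-C1 and a bond order of 1.53 for C4-C1. On how far each has come: C2-O7 has made 63% of its change in bond order, and C4-O7 has made 32% of its change in bond order. As an average, the two forming and breaking bonds have made 47% of their change in bond order on average. The charges, which speak to the charge-separated bridge, give O7 with a charge of -0.43 e, C2 with a charge of 0.19 e and C4 with a charge of 0.15 e.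

Energies next, and the convention for them: energies are given in electronic energy at B3LYP-D3/TZVP in the gas phase, unless something else is named, and a barrier is counted from the reactant as the data set optimised it on its own. Bond orders and charges are ours, at B3LYP-D3(BJ)/def2-SVP on the geometries of the RGD1 data set; the energies are that set's own, at B3LYP-D3/TZVP; the set assigned the saddle point to this reaction with a trained classifier, and it reports no path followed from it at a DFT level. The data set lists this step in the opposite direction: the side told here as the reactant is the one that it lists as the product, and the barrier told here is counted from the data set's own energies of the saddle point and of that side. For the climb the calculation gives a barrier in electronic energy at B3LYP-D3/TZVP in the gas phase (above the reactant as the data set optimised it on its own) that comes to 46.0 kcal/mol. Between the two sides it gives a reaction energy of -12.2 kcal/mol in electronic energy at B3LYP-D3/TZVP in the gas phase (between the molecules of the two sides, each as the data set optimised it on its own). For the way back it gives a reverse barrier in electronic energy at B3LYP-D3/TZVP in the gas phase (above the product as the data set optimised it on its own) that comes to 58.2 kcal/mol.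

The verdicts, item by item. On the breaking bond: the blind forecast of 2.00 Å for C2-O7 at the transition state came out 0.10 Å too short, which counts as a hit. On the forming bond: the forecast of 2.10 Å for C4-O7 came out exactly right, which counts as a hit. On the look of the saddle point: the blind forecast that the transition state would be central holds: the transition state is central. On the energy: the blind forecast of 36.0 kcal/mol for the barrier in electronic energy at B3LYP-D3/TZVP in the gas phase (above the reactant as the data set optimised it on its own) came out 10.0 kcal/mol too low.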